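Question: what barrier does `O=[C:9]1[O:3][CH2:4][CH:1]=[CH:8][C@H:6]1C(F)(F)F` face in losing carbon dioxide, and what does the transition state of this step look like?

The forecaster thought of the reverse of a cycloaddition: six electrons should reorganize in one cyclic transition state. The drawn structures give the frame for that thought. The ring has six atoms, O3, C9, C6, C8, C1 and C4, with C9 as the carbonyl carbon, the trifluoromethyl group on C6 and a double bond between C1 and C8. The products are `O=[C:9]=[O:3]` and `[CH2:4]=[CH:1]/[CH:8]=[CH:6]/C(F)(F)F`. C4-O3 and C6-C9 break, so C9 leaves with both its oxygens, and C6, C8, C1 and C4 remain as a chain of four carbons. O3-C9 rises to a double bond, C6-C8 and C1-C4 rise to double bonds, and C8-C1 drops to a single bond.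

The forecaster reasoned that two sigma bonds would have to stretch at once, and that the stability of carbon dioxide and the conjugation of the diene would come only late. It reasoned that the trifluoromethyl group would make C6 a poor carbocation-like center, and that this would discourage a path carried by carbon-carbon cleavage. The allylic position of C4 should ease the cleavage of C4-O3, and the adjacent carbonyl should stabilize alkoxide-like character on O3. The forecaster expected the carbon-oxygen bond to be the more extended of the two at the transition state, with the carbon-carbon bond slightly shorter and still strongly stretched. It reasoned that the products would be considerably more stable than the lactone, and that the transition state should be central.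

Energies are given in electronic energy at ωB97X-D/def2-TZVP//B3LYP-D3(BJ)/def2-SVP in the gas phase, unless something else is named, and a barrier is counted from the reactant at its lowest located minimum. The calculation gives a barrier of 45.4 kcal/mol in electronic energy above the reactant at its lowest located minimum at ωB97X-D/def2-TZVP//B3LYP-D3(BJ)/def2-SVP in the gas phase. The blind forecast of 40.0 kcal/mol for the barrier in electronic energy above the reactant at its lowest located minimum at ωB97X-D/def2-TZVP//B3LYP-D3(BJ)/def2-SVP in the gas phase lies 5.4 kcal/mol under the calculated value.

Next come the two breaking bonds, each from the reactant end to the saddle point. For the carbon-carbon bond, the optimised structures have C6-C9 at 1.54 Å at the reactant end of the path and C6-C9 at 1.85 Å at the transition state. The forecast of 2.10 Å for C6-C9 is 0.25 Å longer than the calculated value. The carbon-oxygen bond of the ring comes out with C4-O3 at 1.43 Å at the reactant end of the path and C4-O3 at 2.11 Å at the transition state. The forecast of 2.15 Å for C4-O3 is 0.04 Å longer than the calculated value and counts as a hit.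

The bond orders are of Wiberg's kind, in the IAO basis and the charges are IAO charges, at B3LYP-D3(BJ)/def2-SVP. How far has each bond come at the saddle point? The two bonds that break carry a bond order of 0.54 for C6-C9 at the transition state and a bond order of 0.31 for C4-O3. C6-C9 has covered 42% of the way to its product bond order, and C4-O3 has covered 67% of the way to its product bond order. At the transition state, C4-O3 is further along than C6-C9. Along the chain of four carbons, the calculation finds a bond order of 1.30 for C6-C8 at the transition state, a bond order of 1.47 for C1-C4 and a bond order of 1.44 for C8-C1. Between C9 and O3, in the part that leaves as carbon dioxide, the structure has a bond order of 1.53 for O3-C9. Across the whole step the computed structures yield a synchronicity of 0.78 at the transition state. On average the two breaking bonds stand at 54% of their change in bond order at the transition state. Concerning the position of the saddle point, the blind forecast that the transition state would be central holds: the transition state is central.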